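`[CoH:3]<-1(<-[CH:4](CSc2nsc(n2)NC(=O)Nc2cc(C(F)(F)F)c(Cl)cc2)=[CH2:5]1)(<-[C-]#[O+])(<-[C-]#[O+])<-[P:2](c1ccccc1)(C)C`

The thioether arm on C4, which ends in a thiadiazole ring and an aryl urea carrying chloro and trifluoromethyl groups, stays the same on both sides of the step. The step itself reads as follows: `[CoH:3]<-1(<-[CH:4](CSc2nsc(n2)NC(=O)Nc2cc(C(F)(F)F)c(Cl)cc2)=[CH2:5]1)(<-[C-]#[O+])(<-[C-]#[O+])<-[P:2](c1ccccc1)(C)C>>[Co:3](<-[C-]#[O+])(<-[C-]#[O+])(<-[P:2](C)(C)c1ccccc1)[CH2:5][CH2:4]CSc1nc(sn1)NC(Nc1cc(c(Cl)cc1)C(F)(F)F)=O`

What happens here is a hydride shift from cobalt to the inner carbon of a bound alkene. In the starting drawing Co3 carries H3 and holds C4 and C5 side-on, with C5 as the terminal methylene of the alkene. In the final drawing C5 is an alkyl carbon bonded to Co3, and C4 carries the former H3 in the chain. C4-H3 forms, and Co3-H3 and Co3-C4 pass into an agostic contact. The ligands on Co3 at the start include dimethylphenylphosphine and two carbon monoxide ligands.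

The drawing leaves several questions open. How does the alkene stand against the hydride at the outset? The alkene starts lined up with the bond from Co3 to H3. Where does the phosphorus stand on the metal? On Co3, P2 starts beside H3, and at the end it still stands beside H3. Does the final drawing tell the whole story of H3? At the end H3 and C4 are held by Co3 in an agostic contact, which the drawing omits. Which spin state does the complex carry? The complex was computed as a singlet at all three points.

The neural network potential OrbMol v2 produced the structures and energies; OrbMol v2 aims to copy ωB97M-V/def2-TZVPD, and a small network taught at this level on similar steps corrected geometries and energies alike.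

How far has H3 travelled at the top of the barrier? C4-H3 runs from 1.65 Å at the top of the barrier to 1.17 Å in the final form. At the top of the barrier Co3-H3 reads 1.50 Å; it is 1.48 Å in the starting form and 1.76 Å in the final form. The carbon receiving H3 keeps its contact with the metal throughout. At the top of the barrier Co3-C4 is 2.12 Å; it is 2.20 Å in the starting form and 2.22 Å in the final form. The alkene pair and the new metal-alkyl bond tell the other half of the event. At the top of the barrier C4-C5 is 1.40 Å; it is 1.37 Å in the starting form and 1.50 Å in the final form. Co3-C5 passes from 2.06 Å at the top of the barrier to 1.96 Å in the final form. Two angles sketch the four-atom core at the top of the barrier: the angle C5-Co3-H3 measures 89° at the top of the barrier, and the angle Co3-H3-C4 measures 85° at the top of the barrier. One length remains for the phosphine. Co3-P2 is 2.17 Å in the starting form, 2.20 Å at the top of the barrier and 2.20 Å in the final form.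

Now the energies.

Energies are gas-phase electronic energy, measured from the first minimum.

The path from the starting form crosses a saddle point 1.2 kcal/mol above the start.

The path started from one initial conformer.

The second minimum sits 7.9 kcal/mol below the first. In one direction, forward or back, the barrier is near the error of the method. Zero-point energy is left out of the electronic energies, while a hydrogen moves in this step. Forms with the ligands rearranged were not computed. No other reactive group of the molecule was tested. The calculation did not choose which carbon ends on cobalt; the drawing set it.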